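On seeing the structures, the forecaster thought of a shift of one carbon group joined to the opening of a small ring. What can be read off the drawings themselves? The reactant `C[N:6]1[C:7](=O)[C@@:5]1(C)[CH2:1]N` holds a ring of three atoms, N6, C7 and C5. C7 bears the carbonyl oxygen, N6 a methyl group, and C5 a methyl group and the aminomethyl carbon C1. In the product `C/[N:6]=[C:5](/C)[C:7](=O)[CH2:1]N` the ring is gone. C1-C5 breaks, C7-N6 breaks, C1-C7 forms, and C5-N6 rises to a double bond. The four reacting atoms form a ring of four at the transition state.

What did the forecaster make of this? The forecaster reasoned that the nitrogen in so small a ring should share little with the carbonyl group, and that the acyl carbon should therefore attract the migrating carbon while the nitrogen should leave readily. It reasoned that opening the ring should release energy, so that the transition state should not be late. The forecaster took the migrating group for an unassisted primary alkyl group, probably mistakenly, since the lone pair of the amino group on C1 can assist the shift; it argued that an unassisted group would have to bridge two carbons while a carbon-nitrogen bond is being cleaved, and that the barrier should for that reason stay high, though somewhat under that of an ordinary alkyl shift. The forecaster judged that three bonds reorganising at once should leave the new carbon-carbon bond about midway made. It expected the ring bond from carbonyl carbon to nitrogen to be stretched but not broken. The forecaster concluded that the transition state would be central.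

What has to be known to test this? The geometry comes before anything else. The saddle point of the calculation shows C1-C5 at 2.21 Å and C7-N6 at 2.38 Å and C1-C7 at 2.40 Å at the transition state. Lengths alone do not say what share of each bond remains, and a definition is needed here: charges are IAO charges and bond orders are Wiberg bond orders in the IAO basis, at B3LYP-D3(BJ)/def2-SVP on the data set's geometries. The calculation gives C1-C5 with a bond order of 0.27 at the transition state and C1-C7 with a bond order of 0.24. For the two breaking bonds, the bond order of C1-C5 at the transition state, 0.27, and that of C7-N6, 0.26, are about the same. The bond that becomes the imine appears as C5-N6 with a bond order of 1.45 at the transition state. How far has each bond come? On the breaking pair: C1-C5 has made 73% of its change in bond order, and C7-N6 has made 82% of its change in bond order. On the forming bond: C1-C7 has made 25% of its change in bond order. C1-C5 is further along than C1-C7 at the transition state, and C7-N6 is further along than C1-C7 at the transition state. As an overall figure, on average the three forming and breaking bonds stand at 60% of their change in bond order at the transition state. Where does the charge sit? The calculation puts N6 with a charge of -0.42 e and C7 with a charge of 0.30 e.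

How high is the saddle point? A convention must be fixed before any energy is named: unless something else is named, an energy here is an electronic energy at B3LYP-D3/TZVP in the gas phase, and a barrier is counted from the reactant as the data set optimised it on its own. Bond orders and charges are ours, at B3LYP-D3(BJ)/def2-SVP on the geometries of the RGD1 data set; the energies are that set's own, at B3LYP-D3/TZVP; the set assigned the saddle point to this reaction with a trained classifier, and it reports no path followed from it at a DFT level. The data set lists this step in the opposite direction: the side told here as the reactant is the one that it lists as the product, and the barrier told here is counted from the data set's own energies of the saddle point and of that side. The calculation gives a barrier in electronic energy at B3LYP-D3/TZVP in the gas phase (above the reactant as the data set optimised it on its own) that comes to 48.1 kcal/mol. For the balance between the two sides it gives a reaction energy in electronic energy at B3LYP-D3/TZVP in the gas phase (between the molecules of the two sides, each as the data set optimised it on its own) that comes to -15.6 kcal/mol. The way back has a 63.8 kcal/mol reverse barrier in electronic energy at B3LYP-D3/TZVP in the gas phase (above the product as the data set optimised it on its own).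

Now the verdicts, item by item. On the height of the barrier: the blind forecast of 38.0 kcal/mol for the barrier in electronic energy at B3LYP-D3/TZVP in the gas phase (above the reactant as the data set optimised it on its own) was 10.1 kcal/mol too low. On the ring bond that opens: the blind forecast of 1.75 Å for C7-N6 at the transition state was 0.63 Å too short. On the new carbon-carbon bond: the forecast of 2.05 Å for C1-C7 was 0.35 Å too short. On the character of the transition state: the blind forecast that the transition state would be central holds: this is a central transition state.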